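`CC[N+:5](=[CH2:8])[O-:1].Fc1ccccc1[C:4]#[CH:9]`

Notes to self, read the drawing before anything else. N5 carries an ethyl group and a formal plus charge, and O1 on N5 carries the formal minus charge. C8 is a bare methylene end, double-bonded to N5. In the other molecule, C9 is the terminal alkyne carbon with its one hydrogen. C4 is the internal alkyne carbon and bears a phenyl ring, with a fluorine on the ring carbon next to the point of attachment.

The reaction as drawn: `CC[N+:5](=[CH2:8])[O-:1].Fc1ccccc1[C:4]#[CH:9]>>CC[N:5]1[CH2:8][C:4](c2ccccc2F)=[CH:9][O:1]1`

The step drawn here, read from left to right, is a 1,3-dipolar cycloaddition of a nitrone to an alkyne.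

C8-C4 forms and O1-C9 closes the ring. As drawn, that ring has five atoms: N5, C8, C4, C9 and O1. C8-N5 drops to a single bond and C4-C9 drops from a triple to a double bond, so the aryl-bearing carbon ends up bonded to the methylene end and the terminal carbon to oxygen.

How high should the climb be from the structures alone? The forecaster reasoned that an alkyne should be a slower partner than an alkene because its linear unit must bend. It reasoned that the aryl ring on C4 would hinder the forming carbon-carbon bond, and that this would push the barrier up. The forecaster expected a downhill reaction because two pi bonds would be traded for two new sigma bonds. It expected an alkyne to give a larger value here than an alkene.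

Now the energies. What follows is electronic energy at ωB97M-V/def2-TZVP on geometries from B3LYP-D3(BJ)/def2-SVP in the gas phase, with each barrier counted from the separated molecules, wherever nothing else is named.

The calculation gives a barrier of 12.1 kcal/mol at ωB97M-V/def2-TZVP//B3LYP-D3(BJ)/def2-SVP in the gas phase, in electronic energy, above the separated molecules. On the height of this climb, the blind forecast of 16.0 kcal/mol for the barrier in electronic energy above the separated molecules at ωB97M-V/def2-TZVP//B3LYP-D3(BJ)/def2-SVP in the gas phase lies 3.9 kcal/mol over the calculated value.

Zero-point energy is the energy of vibration that every molecule keeps even in its lowest state. With that term in the count, the saddle point stands at a barrier of 13.3 kcal/mol at ωB97M-V/def2-TZVP//B3LYP-D3(BJ)/def2-SVP in the gas phase, in electronic energy with zero-point energy, above the separated molecules. Enthalpy comes next, with a barrier of 12.8 kcal/mol at ωB97M-V/def2-TZVP//B3LYP-D3(BJ)/def2-SVP in the gas phase, in enthalpy, above the separated molecules. Then free energy, and here the calculation has a barrier of 26.1 kcal/mol at ωB97M-V/def2-TZVP//B3LYP-D3(BJ)/def2-SVP in the gas phase, in free energy (harmonic, 1 atm), above the separated molecules. Treating the low modes differently leaves a barrier of 26.9 kcal/mol at ωB97M-V/def2-TZVP//B3LYP-D3(BJ)/def2-SVP in the gas phase, in free energy (low modes after Grimme, 1 atm), above the separated molecules. The standard state is the remaining switch, and the harmonic treatment then stands at a barrier of 24.2 kcal/mol at ωB97M-V/def2-TZVP//B3LYP-D3(BJ)/def2-SVP in the gas phase, in free energy (harmonic, 1 M), above the separated molecules. The low-mode treatment arrives at a barrier of 25.0 kcal/mol at ωB97M-V/def2-TZVP//B3LYP-D3(BJ)/def2-SVP in the gas phase, in free energy (low modes after Grimme, 1 M), above the separated molecules. The barrier, counted from the separated molecules, rises by 12.9 kcal/mol when free energy (low modes after Grimme, 1 M) takes the place of electronic energy at B3LYP-D3(BJ)/def2-SVP in the gas phase.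

Now where the step leads. The two sides differ by a reaction energy of -52.0 kcal/mol at ωB97M-V/def2-TZVP//B3LYP-D3(BJ)/def2-SVP in the gas phase, in electronic energy, between the separate, relaxed molecules of the two sides. The blind forecast of -45.0 kcal/mol for the reaction energy in electronic energy between the separate, relaxed molecules of the two sides at ωB97M-V/def2-TZVP//B3LYP-D3(BJ)/def2-SVP in the gas phase lies 7.0 kcal/mol over the calculated value. The path itself has a reaction energy of -44.5 kcal/mol at ωB97M-V/def2-TZVP//B3LYP-D3(BJ)/def2-SVP in the gas phase, in electronic energy, between the minima at the two ends of the path. It also carries a reaction energy of -42.9 kcal/mol at B3LYP-D3(BJ)/def2-SVP in the gas phase, in electronic energy, between the minima at the two ends of the path.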